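Here is today's reaction on the board: `O(C)c1c([C@@](c2cccnc2)(c2ccccc2)[OH:3])ccc(Cl)c1.[n+:9]1(cn(C)cc1)[C:8](C)=O.O=C([O-:1])C(C)C>>Clc1ccc(c(c1)OC)[C@](c1ccccc1)(c1cccnc1)[O:3][C:8](C)=O.[OH:1]C(C(C)C)=O.n1(C)cc[n:9]c1`. The forecaster thought first that the acetyl methylimidazolium would be a very strong electrophile. The step is an acyl transfer from an acyl imidazolium ion to an alcohol, with a carboxylate taking the proton. Read the labels with me: in the substrate O3 carries H3, in the acetyl methylimidazolium C8 is bonded to N9, and O1 is an oxygen of the isobutyrate. The forecaster was given the drawings, the changing bonds, the method and the questions, but no number.

And the isobutyrate? The forecaster reasoned that in the gas phase it would be a very strong base. It reasoned that the hydroxyl proton should be largely handed over at the transition state. O3 would then behave like an alkoxide.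

What should push the other way? The forecaster expected the reactants to lie together as a tight ion pair. It expected part of that attraction to be given up as O3 came to C8. The forecaster argued that the three aryl groups around the carbinol carbon would hamper that approach, which would raise the barrier above that of a simple alcohol. The forecaster concluded that these two pulls would fix the height of the barrier, and it guessed a figure from that balance.

What should you picture at the transition state? H3 should sit nearer O1 than O3. The forecaster pictured O3-C8 as long but well engaged. A strongly electrophilic C8 should make for a somewhat early attack, and the aryl groups should keep O3 from closing further.

Now to the calculation. OrbMol v2 (a neural network potential) gave the energies and geometries. The potential approximates ωB97M-V/def2-TZVPD. A small network taught on like steps at the potential's target DFT level adjusted the electronic energies and left the geometries unchanged. Gas-phase electronic energy is meant, measured from the starting minimum; in that minimum the molecules form a single complex.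

How high does the barrier lie? The computation gives a barrier of 15.0 kcal/mol. The blind forecast of 14.0 kcal/mol for the barrier came out 1.0 kcal/mol too low. For the step as a whole, you can write down a -7.8 kcal/mol reaction energy, between the path's two minima, with the products together as one complex. The start is one located arrangement of the partners, in one conformer, which need not be the lowest.

Now take the geometry, and begin with the bonds that are lost, C8-N9 and O3-H3. For C8-N9 you have C8-N9 of length 1.45 Å at the path's start and C8-N9 at 1.52 Å at the saddle point. For O3-H3 the pair is O3-H3 at 0.99 Å at the reactant end and O3-H3 at 1.43 Å at the saddle point. GFN2-xTB provided the bond orders, of Wiberg's kind. The computed saddle point carries C8-N9 with a bond order of 0.81 in the transition structure and O3-H3 with a bond order of 0.19.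

Next come the new bonds, O3-C8 and H3-O1. How long is O3-C8 at the saddle point? The computed structure has O3-C8 at 1.93 Å in the transition structure. The forecast of 1.80 Å for O3-C8 lay 0.13 Å too short. That same structure carries O3-C8 with a bond order of 0.38. For comparison, look at O3-C8 at 1.36 Å at the product end.

And the proton's new bond? Write down H3-O1 with a bond order of 0.63 at the saddle point. Beside it goes H3-O1 at 0.98 Å at the path's product end. The saddle point itself has H3-O1 of length 1.07 Å at the saddle. The guess of 1.10 Å for H3-O1 proved 0.03 Å too long. The electronic energies hold no zero-point energy, and a hydrogen moves in this step. At the end of this path the imidazole has left the carbon; a shallow tetrahedral adduct on the way is not ruled out at the reference level.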